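Start with what sits on the reacting atoms in this drawing: `C=C(C)/N=[CH:3]/[OH:7]>>C=C(C)N=[C:3]=[O:7].[H][H]`. The bonds that change in this step: a hydrogen-hydrogen bond forms, a carbon-hydrogen bond breaks, a hydrogen-oxygen bond breaks and a carbon-oxygen single bond becomes a double bond; the members of its class, steps that start from one molecule, drawn from two public data sets and recomputed here, share this pattern. The sorting looks at the changing bonds and at which of them share an atom, at nothing beyond in the molecule; the members hold up to 9 non-hydrogen atoms.

What do you see at C3? It carries one hydrogen, H3, a double bond to nitrogen and a single bond to the oxygen O7. And at O7? That oxygen carries H7, which makes it a hydroxyl group on the carbon of an imine unit: you are looking at an imidic acid. What stands next to the reacting atoms? The nitrogen on C3 bears a propenyl group, joined through the carbon that also carries a methyl group and a terminal methylene. Where are the two reacting hydrogens, then? You find them on neighbouring atoms, H3 on C3 and H7 on O7, with C3 and O7 bonded to each other. C3-H3 breaks, O7-H7 breaks, and H7-H3 forms: that new bond is molecular hydrogen, the second product. At the saddle point the reacting atoms C3, O7, H7 and H3 form a ring of four atoms. What is new in the other product? C3-O7 rises to a double bond, and C3 now bears double bonds to nitrogen and to O7: an isocyanate.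

Barriers from the minimum at the reactant end of the path, in electronic energy, in the gas phase, on geometries optimised at B3LYP-D3(BJ)/def2-SVP. Between B3LYP-D3(BJ)/def2-SVP and ωB97M-V/def2-TZVP this step's barrier moves by +5.5 kcal/mol: from 72.5 kcal/mol to 78.0 kcal/mol. Of its class 106 steps are computed alike: for them that move has a median of +2.6 kcal/mol, and eight of ten lie between +1.9 kcal/mol and +5.4 kcal/mol: this step lies over the upper end of that span. The class's median move, +2.6 kcal/mol, is smaller than the allowance, so it is the allowance that counts; take the barrier at B3LYP-D3(BJ)/def2-SVP of a next step computed alike and add the median of its class; the barrier at ωB97M-V/def2-TZVP should lie within 2.8 kcal/mol of that: it held in eight of ten or more of these steps. With nothing added this step's barriers at B3LYP-D3(BJ)/def2-SVP and at ωB97M-V/def2-TZVP lie 5.5 kcal/mol apart; with the median added the sum reads 75.1 kcal/mol and misses by 2.9 kcal/mol: outside the allowance. This step is itself among the 106 steps counted.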